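In `C[C:8]#[N+:7][CH-:5][C:3](F)=[CH2:4]>>C[C:8]1=[N:7][CH:5]=[C:3](F)[CH2:4]1` a methyl group sits on C8, the carbon of the triple bond to the positively charged N7, and a fluorine sits on C3, the carbon of the double bond to the methylene carbon C4. As drawn, from left to right, this step is a 1,5-electrocyclisation of a C-vinyl nitrile ylide. Between these two units lies C5, which bears one hydrogen and the formal negative charge and is bonded to both N7 and C3. The reactant is an open chain whose reacting ends are C8 and C4. The one new bond is C8-C4, and it closes the ring. C8-N7 drops to a double bond, C3-C4 drops to a single bond, and C5-C3 rises to a double bond. The new ring is five-membered and carries no formal charges: C8 now bears the methyl group and C4 two hydrogens, while the fluorine on C3 stands on a ring double bond. In this class one molecule passes through the saddle point; its barriers here are measured from the reactant at its lowest located minimum, at B3LYP-D3(BJ)/def2-SVP, gas phase, on that level's own geometries and harmonic frequencies. A barrier with zero-point energy is the electronic barrier plus the change in the energy that vibrations retain at absolute zero. With zero-point energy the barrier of this step reads 14.9 kcal/mol, in electronic energy 15.2 kcal/mol: they differ by the correction, -0.3 kcal/mol. 73 steps of the class are counted: their median correction is -0.5 kcal/mol, and four of five run from -0.6 kcal/mol to -0.3 kcal/mol; this step's correction lies at the upper end of that range. On a further step of the class take 0.5 kcal/mol off the electronic barrier and keep a margin of 0.2 kcal/mol: that held in at least four of five counted steps. Here: 14.7 kcal/mol with the median correction, 14.9 kcal/mol by the calculation: 0.2 kcal/mol apart, inside the margin.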